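The ring of five atoms in which the bonds change can be read off the reaction as drawn, `Fc1cccc([C:1]#[N+:4][O-:9])c1.[CH:5]#[CH:7]>>Fc1cccc(-[c:1]2[n:4][o:9][cH:7][cH:5]2)c1`: C1, N4 and O9 come from one reactant, C5 and C7 from the other. In `[O-:9][N+:4]#[C:1]c1cccc(F)c1`, C1 is triply bonded to N4 and also carries a benzene ring with fluorine meta to C1; N4 bears a formal positive charge and O9, bonded to N4 alone, a formal negative charge. In `[CH:5]#[CH:7]`, C5 and C7 share a triple bond and each holds one hydrogen. The step drawn here, read from left to right, is a 1,3-dipolar cycloaddition of a nitrile oxide to an alkyne. Two bonds form, C1-C5 and O9-C7, and each joins an end of one reactant to an end of the other, so a ring closes in `Fc1cccc(-[c:1]2[cH:5][cH:7][o:9][n:4]2)c1`. In that product the ring runs C1, N4, O9, C7, C5 and back to C1, the formal charges are gone, and the fluorinated benzene ring stays on C1. C5 and C7 each keep their hydrogen. The triple bonds C1-N4 and C5-C7 of the reactants are ring bonds of the product, and N4-O9 is a ring bond too. What remains open is what the energy and these bonds do along the path. Unless something else is named, an energy here is an electronic energy at B3LYP-D3(BJ)/def2-SVP in the gas phase and a barrier is counted from the complex of the two partners. Here by bond order is meant the Wiberg bond order in the IAO basis. Along the path the bonds change in one stage. Where on the path does the transition state lie? The transition state is reached at 24% of the stretch of the path in which the bonds change. How far have the bond changes come at that saddle point? Judged by how far the bond changes have come at the transition state, 19% on average (under 40% early, over 60% late), the transition state is early; the per cent of the stretch says where it lies on the way, which is another measure. How far apart do C1 and C5, and O9 and C7, stand at the transition state? Once 24% of the stretch of the path in which the bonds change lies behind, the electronic energy at B3LYP-D3(BJ)/def2-SVP in the gas phase has come to 15.8 kcal/mol above the complex of the two partners; C1-C5 measures 2.22 Å (bond order 0.27), O9-C7 measures 2.35 Å (0.20). How high is the barrier to that point? The calculation finds a barrier of 15.8 kcal/mol above the complex of the two partners, in electronic energy at B3LYP-D3(BJ)/def2-SVP in the gas phase. Beside it stands a barrier of 18.3 kcal/mol above the complex of the two partners, in electronic energy at ωB97M-V/def2-TZVP//B3LYP-D3(BJ)/def2-SVP in the gas phase. Then C1-C5 and O9-C7 are the bonds to look at again: once 74% of the stretch of the path in which the bonds change lies behind, the electronic energy at B3LYP-D3(BJ)/def2-SVP in the gas phase has come to 32.0 kcal/mol below the complex of the two partners; C1-C5 measures 1.60 Å (bond order 1.02), O9-C7 measures 1.82 Å (0.81). From the point at 74% of that stretch the energy has 45.4 kcal/mol yet to fall to the minimum at the product end of the path. For the step as a whole the computed value is a reaction energy of -77.4 kcal/mol between the minima at the two ends of the path, in electronic energy at B3LYP-D3(BJ)/def2-SVP in the gas phase.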